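Bonds to make and break, read off `CC[CH:9]=[N+:6]=[N-:4].C/[CH:2]=[CH:8]/C=O>>CC[C@@H:9]1[N:6]=[N:4][C@@H:2](C)[C@@H:8]1C=O`: C9-C8 and N4-C2 are the new ones, no bond is drawn as lost outright, C9-N6 drops to a single bond, and C8-C2 drops to a single bond.

The step drawn here, read from left to right, is a 1,3-dipolar cycloaddition of a diazo compound to an alkene.

On the left stands `CC[CH:9]=[N+:6]=[N-:4]`, the diazo compound: a three-carbon chain whose end carbon C9 is bonded to N6, with an ethyl group and one hydrogen on C9. N6 carries the formal plus charge and N4, the terminal nitrogen, carries the formal minus charge. The alkene is `C/[CH:2]=[CH:8]/C=O`, crotonaldehyde, drawn trans: C2 bears a methyl group and one hydrogen, and C8 bears the aldehyde group and one hydrogen. On the right stands a single molecule, `CC[C@@H:9]1[N:6]=[N:4][C@@H:2](C)[C@@H:8]1C=O`, a pyrazoline. Its five-membered ring runs C9, N6, N4, C2, C8 and back to C9, and it holds both new bonds. Neither N6 nor N4 carries a formal charge in this ring. C9, C2 and C8 are all drawn as stereocentres.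

By reaction energy is meant the difference between the separate, relaxed molecules of the two sides; the geometries come from B3LYP-D3(BJ)/def2-SVP and stay the same at both levels; all energies are electronic energies in the gas phase.

This step's reaction energy reads -29.8 kcal/mol at B3LYP-D3(BJ)/def2-SVP and -25.3 kcal/mol at B3LYP-D3(BJ)/def2-TZVP: a shift of +4.5 kcal/mol.

Within the class, over 719 counted steps, shifts run from +3.8 kcal/mol to +6.3 kcal/mol in eight cases of ten, with a median of +4.7 kcal/mol; among those counted, this step lies inside that span.

Given a further step of the class, add 4.7 kcal/mol to its reaction energy at B3LYP-D3(BJ)/def2-SVP to estimate the one at B3LYP-D3(BJ)/def2-TZVP; the margin is 1.6 kcal/mol, as far as that span reaches from the median; the margin tells how well the one level can stand in for the other in this class, not how accurate either is.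

Applied to this step, the rule turns -29.8 kcal/mol into -25.1 kcal/mol (plus 4.7 kcal/mol), where B3LYP-D3(BJ)/def2-TZVP gives -25.3 kcal/mol; 0.2 kcal/mol apart, inside the margin. On the same geometries the more reliable ωB97M-V/def2-TZVP gives this step a reaction energy of -36.3 kcal/mol.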